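`COCc1ccc([C:9]#[N+:6][S-:2])cc1.[CH:3]#[CH:7]`

The reacting carbon C9 sits straight on a benzene ring, and a methoxymethyl group sits on the ring carbon para to it: `COCc1ccc([C:9]#[N+:6][S-:2])cc1.[CH:3]#[CH:7]>>COCc1ccc(-[c:9]2[n:6][s:2][cH:7][cH:3]2)cc1`.

Next to C9 stands N6, joined to it by a triple bond and drawn with a formal plus charge. Next to N6 stands S2, the end atom of this nitrile sulfide, drawn with a formal minus charge and carrying no group at all. So the working part of the first partner is a chain of three atoms, with the benzene ring at the carbon end and bare sulfur at the other.

The second partner is plain acetylene. C3 and C7 are joined by a triple bond, each carries one hydrogen, and neither carries a group. C3 and C7 are alike as drawn, so whichever of them meets C9, the same product results.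

Now count what the drawing asks for. The chain has two ends, C9 and S2, and the acetylene has two ends, C3 and C7, so a ring closes by joining end to end. C9-C3 forms and S2-C7 forms. No bond breaks. C9-N6 and C3-C7, both triple on the left, are ring bonds on the right, and the formal charges on N6 and S2 are gone from the product as drawn.

The product is a five-membered ring of three carbons, one nitrogen and one sulfur, with the sulfur bonded to the nitrogen and the benzene ring attached at the carbon next to the nitrogen. The methoxymethyl group is drawn the same on both sides of the arrow.

The question for anyone planning to make this ring is how high the barrier of the step stands.

Energies are electronic, at B3LYP-D3(BJ)/def2-SVP; the barrier is counted from the complex of the two partners; each number in a solvent rests on single points at the gas-phase geometries and is set against the gas phase; 0.5 kcal/mol or less counts as about the same.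

For this step the calculation finds a barrier of 12.8 kcal/mol in the gas phase.

In acetonitrile the conductor-like model raises the barrier by 0.4 kcal/mol and SMD raises it by 0.1 kcal/mol: both count as about the same as in the gas phase.

In toluene the conductor-like model raises the barrier by 0.2 kcal/mol and SMD raises it by 0.3 kcal/mol: both count as about the same as in the gas phase.

Acetonitrile and toluene leave the barrier about where the other does, 0.2 kcal/mol apart, both in the conductor-like model.

By charge is meant the IAO charge.

The labelled atoms are, as drawn, the carbon C9, the nitrogen N6 and the sulfur S2 of the chain and the acetylene carbons C3 and C7; at them C9-C3 and S2-C7 form, and C9-N6 and C3-C7, triple on the left, are ring bonds in the product.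

The labelled atoms bear about as much charge, whatever its sign, at the transition state as at the reactant end of the path.

Of every 100 steps computed alike whose labelled atoms bear about as much charge, signs aside, at the transition state, acetonitrile in the conductor-like model lowers the barrier in 48, leaves it about the same in 35 and raises it in 17: this step is one of the 35 with about the same barrier; in SMD acetonitrile leaves this step's barrier about the same.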